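Cyclobutyl member: `C1CC(/[N:6]=[CH:3]/[C:4]2=[C:2]([CH3:1])CCC2)C1>>C1CC([NH:6]/[CH:3]=[C:4]2/CCC[C:2]2=[CH2:1])C1`

4-pyridyl member: `c1cc(/[N:6]=[CH:3]/[C:4]2=[C:2]([CH3:1])CCC2)ccn1>>c1cc([NH:6]/[CH:3]=[C:4]2/CCC[C:2]2=[CH2:1])ccn1`

The two reactions shown share their class: either one, taken from left to right as drawn, is a [1,5] sigmatropic shift of hydrogen from a methyl group, cis to the imine carbon and facing the lone pair of nitrogen, to the nitrogen of a 1-azadiene, giving a dienamine.

One change separates the two structures: the group on N6 is a cyclobutyl ring in the cyclobutyl member and a 4-pyridyl ring in the 4-pyridyl member. Left-hand side of each reaction: an azadiene, with N6 double-bonded to C3, C3 joined to C4, and C4 double-bonded to C2. C4 and C2 are neighbours in a five-membered carbon ring, and C2 carries the methyl carbon C1, which holds H1. Right-hand side: a dienamine, with N6 carrying the former H1 and C1 standing as a methylene end on the ring. The bonds are the same in both members. H1-N6 is new on the right-hand side, and H1-C1 is gone. As drawn, C1-C2 rises to a double bond and C4-C3 rises to a double bond, while C2-C4 drops to a single bond and C3-N6 drops to a single bond. The changed group sits directly on N6, an atom whose bonds change, and it stays there on both sides. It is attached through a ring carbon in each member. In the 4-pyridyl group, the ring nitrogen stands opposite that carbon.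

Reaction energies are ranked with their signs, the more negative being the lower, and not ranked at 1.0 kcal/mol or less apart; neither the level nor the medium changes: each number is a reaction energy at B3LYP-D3(BJ)/def2-SVP in the gas phase; right-hand side less left-hand side, taken between the reactant and the product, each at its lowest located minimum: that is either member's reaction energy; the structures of reactants and products were optimised once, at B3LYP-D3(BJ)/def2-SVP, and their harmonic frequencies come from that level too; free energy is meant at 298.15 K, with each molecule as an ideal gas at 1 atm.

The cyclobutyl member has a reaction energy of 6.7 kcal/mol in electronic energy, the 4-pyridyl member one of 1.4 kcal/mol; the two differ by 5.3 kcal/mol, with the 4-pyridyl member the lower.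

The reaction energies in free energy are 7.8 kcal/mol (the cyclobutyl member) and 3.0 kcal/mol (the 4-pyridyl member): the 4-pyridyl member is lower in reaction energy by 4.8 kcal/mol.

The difference, the 4-pyridyl member's reaction energy less the cyclobutyl member's, is what a formal exchange would cost or give: the 4-pyridyl member's reaction forwards together with the cyclobutyl member's backwards.

On going from electronic energy to free energy the reaction energy of the cyclobutyl member shifts by +1.1 kcal/mol, the one of the 4-pyridyl member by +1.6 kcal/mol; the difference was -5.3 kcal/mol and becomes -4.8 kcal/mol: a change of 0.5 kcal/mol.

For this class the count runs over 146 pairs, which draw on 120 reactions: by size, reaction energies shift by 1.1 kcal/mol in the median and differences change by 0.5 kcal/mol; eight in ten differences change by no more than 0.9 kcal/mol; a lower member is named in electronic energy in 95 pairs; in free energy that member stays lower in 80, gives way in none, and the call is too close in 15; this pair was itself counted for the class.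

Looking ahead to the next pair of this class, carry the difference in electronic energy over unchanged; eight times out of ten the difference in free energy lies within 0.9 kcal/mol of that; the ranking is kept in 80 of 95 ranked pairs; single reaction energies are shifted at least twice as much, 1.1 kcal/mol against 0.5 kcal/mol in the median; the 0.9 kcal/mol reflects how the differences scatter, not how accurate the harmonic treatment is.

The rule, applied to this pair, misses by 0.5 kcal/mol, within the 0.9 kcal/mol allowed; the ranking is the same both times: the 4-pyridyl member lies lower in electronic energy and in free energy.

How often such an estimate holds was counted on some computed cases of the class; for further cases it may hold less often.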